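Start with the groups on and next to the reacting atoms in this reaction as drawn: `CO[c:6]1[cH:4][cH:5]o[cH:1]1.COC[CH:3]=[O:2]>>COC[C@@H:3]1[C@@H:1]2O[C@@H:5]([CH:4]=[C:6]2OC)[O:2]1`. The step drawn here, read from left to right, is a hetero-Diels-Alder reaction of a diene with a heterodienophile.

What is the diene? It is `CO[c:6]1[cH:4][cH:5]o[cH:1]1`, a furan with a methoxy group on C6. Its four diene carbons run C1, C6, C4, C5, and you find the ring oxygen bonded to both ends, C1 and C5. C1, C4 and C5 each carry one hydrogen. The methoxy group therefore stands on an inner carbon of the diene, directly bonded to the end carbon C1 and two bonds from the other end, C5.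

And the partner? It is `COC[CH:3]=[O:2]`, methoxyacetaldehyde, and its reacting pair of atoms is the carbon-oxygen double bond C3-O2. C3 carries one hydrogen and a methoxymethyl group, with a methylene carbon between C3 and the ether oxygen. O2 carries nothing further.

Which bonds change? Two bonds form. C1-C3 forms between one diene end and the aldehyde carbon, and C5-O2 forms between the other diene end and the aldehyde oxygen. C3-O2 drops to a single bond. In the furan ring, C1-C6 drops to a single bond, C4-C5 drops to a single bond, and C6-C4 rises to a double bond.

What is new in `COC[C@H:3]1[O:2][C@@H:5]2[CH:4]=[C:6](OC)[C@H:1]1O2`? A six-membered ring runs through C1, C3, O2, C5, C4 and C6, and the furan oxygen now bridges C1 and C5. C5 bears two oxygens, that bridge oxygen and O2, while C3 bears O2, C1, its hydrogen and the methoxymethyl group. The methoxy group sits on C6, a carbon of the one remaining double bond.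

Gas phase, electronic energies, barriers from the separated molecules; the geometries come from B3LYP-D3(BJ)/def2-SVP. Between B3LYP-D3(BJ)/def2-SVP and ωB97M-V/def2-TZVP this step's barrier moves by +1.7 kcal/mol: from 15.6 kcal/mol to 17.3 kcal/mol. That move has a median of +5.2 kcal/mol in its class (638 steps computed alike) and runs from +1.3 kcal/mol to +9.4 kcal/mol in eight of ten: this step lies inside that span. The barrier at B3LYP-D3(BJ)/def2-SVP with the class's median added came within 4.2 kcal/mol of the barrier at ωB97M-V/def2-TZVP in eight of ten or more of these steps: allow for as much on a next step of the class. Tried on this step: 20.8 kcal/mol expected, 17.3 kcal/mol found at ωB97M-V/def2-TZVP: off by 3.5 kcal/mol, inside the allowance.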